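`C[S:5](C)=O.Fc1ccc([C:4](=[O:9])[O:8][OH:7])cc1`

Right, structures first. On one side I have S5, which carries two methyl groups and one oxygen. On the other side I have a benzene ring with a fluorine on it, and opposite the fluorine stands C4. C4 holds O9 by a double bond and O8 by a single bond. O8 is joined to O7, and O7 carries H7. The chain runs C4, O8, O7, H7.

I write the step down: `C[S:5](C)=O.Fc1ccc([C:4](=[O:9])[O:8][OH:7])cc1>>C[S:5](C)(=O)=[O:7].Fc1ccc([C:4]([OH:9])=[O:8])cc1`. As drawn, from left to right, this step is an oxidation of a sulfoxide to a sulfone by a peracid.

Now I compare the two sides. S5 ends up bound to O7, so S5-O7 forms. O7 leaves O8, so O7-O8 breaks. H7 leaves O7 for O9, so O7-H7 breaks and H7-O9 forms. That makes two bonds that form and two that break. On the C4 side, C4-O9 drops to a single bond and O8-C4 rises to a double bond. S5 keeps its other oxygen and both methyl groups. C4 keeps the ring.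

I fix the terms now. Bond orders are Wiberg bond orders in the IAO basis. Barriers are counted from the complex of the two partners; unless something else is named they are given in electronic energy, in the gas phase, at B3LYP-D3(BJ)/def2-SVP.

The atom to watch is O7, with S5-O7 on one hand and O7-O8 on the other. In the calculation, at 23% of the stretch of the path in which the bonds change the electronic energy at B3LYP-D3(BJ)/def2-SVP in the gas phase is 10.8 kcal/mol above the complex of the two partners, with S5-O7 at 2.26 Å (bond order 0.20), H7-O9 at 1.69 Å (0.12), O7-H7 at 1.00 Å (0.73), O7-O8 at 1.63 Å (0.71).

Where does the transition state lie? The transition state comes at 40% of the stretch of the path in which the bonds change. I take the height there. The calculation gives a barrier of 12.5 kcal/mol in electronic energy above the complex of the two partners at B3LYP-D3(BJ)/def2-SVP in the gas phase. Beside it stands a barrier of 20.7 kcal/mol in electronic energy above the complex of the two partners at ωB97M-V/def2-TZVP//B3LYP-D3(BJ)/def2-SVP in the gas phase.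

How far have the bonds come at that point? The four forming and breaking bonds have made 24% of their change in bond order at the transition state, on average: by that measure (under 40% early, over 60% late) it is early; where it lies on the way, in per cent of the stretch, is another measure.

Now the sequence. Do the bonds change together or one after the other? Along the path S5-O7 lags behind O7-O8, and along the path S5-O7 changes before H7-O9. I pin that down by position. O7-O8 reaches half of its change at 43% of the stretch of the path in which the bonds change. S5-O7 reaches half of its change at 61% of that stretch.

What do the two bonds at H7 do? Along the path H7-O9 and O7-H7 change together.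

I turn to H7 now, with O7-H7 on one hand and H7-O9 on the other. In the computed path, at 73% of the stretch of the path in which the bonds change the electronic energy at B3LYP-D3(BJ)/def2-SVP in the gas phase is 5.1 kcal/mol above the complex of the two partners, with S5-O7 at 1.82 Å (bond order 0.67), H7-O9 at 1.55 Å (0.23), O7-H7 at 1.07 Å (0.62), O7-O8 at 2.10 Å (0.19). The point at 73% of that stretch is not the path's end: its energy stands 72.8 kcal/mol above the minimum at the product end of the path. The step as a whole has a reaction energy of -67.7 kcal/mol in electronic energy between the minima at the two ends of the path at B3LYP-D3(BJ)/def2-SVP in the gas phase. A basis as small as def2-SVP describes oxidised sulfur poorly. For steps of this kind the more reliable ωB97M-V/def2-TZVP puts the reaction energy about 14 kcal/mol lower than B3LYP-D3(BJ)/def2-SVP does, which would make it about -82 kcal/mol for this step.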